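`C[C:4]([CH:3]=[CH2:2])=[CH2:5].C[CH:8]=[S:7]`

First the substituents as drawn. C4 carries a methyl group and stands between C3 and C5. C8 carries the other methyl group and is double-bonded to S7. The whole step: `C[C:4]([CH:3]=[CH2:2])=[CH2:5].C[CH:8]=[S:7]>>C[C:4]1=[CH:3][CH2:2][C@@H:8](C)[S:7][CH2:5]1`. The step drawn here, read from left to right, is a hetero-Diels-Alder reaction of a diene with a thiocarbonyl compound. Two bonds form, C2-C8 and C5-S7. C2-C3 drops to a single bond, C4-C5 drops to a single bond, C8-S7 drops to a single bond and C3-C4 rises to a double bond. On this exo path the reacting atoms form a ring of six at the transition state.

What should the structures alone suggest? The forecaster reasoned that the carbon-sulfur pi bond was weak and diffuse, with a low-lying empty orbital and a high-lying filled one. The orbital gap to the diene should be small in both directions, so the barrier should stay low beside a carbonyl or an ordinary alkene partner. The methyl group on C4 should raise the diene's nucleophilicity slightly. The forecaster judged the orientation with S7 bonding to C5 a poor match to the natural polarization of the partners, and it expected a small extra cost. The forecaster judged that trading a carbon-sulfur pi bond and a carbon-carbon pi bond for two new bonds would be strongly favourable. The weak pi bond should make the step more exothermic than a comparable all-carbon cycloaddition.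

Now the numbers. From here on, what follows is electronic energy at ωB97M-V/def2-TZVP on geometries from B3LYP-D3(BJ)/def2-SVP in the gas phase wherever nothing else is named, with each barrier counted from the separated molecules. The climb comes out as an 11.8 kcal/mol barrier in electronic energy above the separated molecules at ωB97M-V/def2-TZVP//B3LYP-D3(BJ)/def2-SVP in the gas phase. The blind forecast of 13.0 kcal/mol for the barrier in electronic energy above the separated molecules at ωB97M-V/def2-TZVP//B3LYP-D3(BJ)/def2-SVP in the gas phase came out 1.2 kcal/mol too high, which counts as a hit.

From which point is a barrier counted? For the same saddle point, a second starting point gives a 12.1 kcal/mol barrier in electronic energy above the complex of the two partners at ωB97M-V/def2-TZVP//B3LYP-D3(BJ)/def2-SVP in the gas phase. The distance between the two starting points can also be read on the level that made the geometries.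

Counted from the complex of the two partners the barrier in electronic energy at B3LYP-D3(BJ)/def2-SVP in the gas phase is 1.9 kcal/mol higher than counted from the separated molecules. Keep basis-set superposition in mind: with a double-zeta basis, partners that sit close use each other's basis functions, so the complex and the saddle point both come out a few kcal/mol too low relative to the separated molecules.

Next comes the level of theory, with the structures left untouched. With the saddle point and the minima on both sides kept as optimised at B3LYP-D3(BJ)/def2-SVP, the barrier in electronic energy above the separated molecules in the gas phase comes to 5.4 kcal/mol at B3LYP-D3(BJ)/def2-SVP, 13.7 kcal/mol at B3LYP/6-31G(d), 3.8 kcal/mol at PBE0-D3(BJ)/def2-SVP, 10.4 kcal/mol at ωB97X-D/def2-SVP and 11.8 kcal/mol at ωB97M-V/def2-TZVP. Now each shift against the geometries' own level. Going from B3LYP-D3(BJ)/def2-SVP to B3LYP/6-31G(d)//B3LYP-D3(BJ)/def2-SVP, in electronic energy in the gas phase, raises the barrier, counted from the separated molecules, by 8.3 kcal/mol. Second comparison: going from B3LYP-D3(BJ)/def2-SVP to PBE0-D3(BJ)/def2-SVP//B3LYP-D3(BJ)/def2-SVP, in electronic energy in the gas phase, lowers the barrier, counted from the separated molecules, by 1.6 kcal/mol. Third comparison: going from B3LYP-D3(BJ)/def2-SVP to ωB97X-D/def2-SVP//B3LYP-D3(BJ)/def2-SVP, in electronic energy in the gas phase, raises the barrier, counted from the separated molecules, by 5.0 kcal/mol.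

Where does the step lead? The path ends with a -40.2 kcal/mol reaction energy in electronic energy between the minima at the two ends of the path at ωB97M-V/def2-TZVP//B3LYP-D3(BJ)/def2-SVP in the gas phase. The geometries' own level gives a -37.1 kcal/mol reaction energy in electronic energy between the minima at the two ends of the path at B3LYP-D3(BJ)/def2-SVP in the gas phase. The step also has a -43.5 kcal/mol reaction energy in electronic energy between the separate, relaxed molecules of the two sides at ωB97M-V/def2-TZVP//B3LYP-D3(BJ)/def2-SVP in the gas phase. The blind forecast of -33.0 kcal/mol for the reaction energy in electronic energy between the separate, relaxed molecules of the two sides at ωB97M-V/def2-TZVP//B3LYP-D3(BJ)/def2-SVP in the gas phase came out 10.5 kcal/mol too high.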